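The bonds to be made in `[Cl:8][C:7][Cl:2].O=C(C[C:3]#[CH:4])C(F)(F)F>>O=C(C[C:3]1=[CH:4][C@@:7]1([Cl:8])[Cl:2])C(F)(F)F` are C7-C4 and C7-C3, and no bond has to be broken outright. As drawn, from left to right, this step is an addition of a singlet carbene to an alkyne (a cyclopropene forms). The carbene partner `[Cl:8][C:7][Cl:2]` is dichlorocarbene: C7 carries the two chlorine atoms Cl8 and Cl2 and no other substituent, so it is drawn with two bonds. The other partner, `[CH:4]#[C:3]CC(=O)C(F)(F)F`, is a terminal alkyne with a ketone in its side chain. C4 is the terminal alkyne carbon and carries one hydrogen atom. C3 is the internal alkyne carbon and carries a methylene group. That methylene carbon is joined to a carbonyl carbon, and the carbonyl carbon carries a trifluoromethyl group. One methylene group thus stands between C3 and the ketone, and the trifluoromethyl group sits on the far side of the carbonyl carbon. The two alkyne carbons therefore differ in what they bear, and C7-C4 and C7-C3 are two different bonds, one to a carbon with a hydrogen atom and one to a carbon with a carbon substituent. The product `O=C(C[C:3]1=[CH:4][C:7]1([Cl:8])[Cl:2])C(F)(F)F` holds a three-membered ring. C3, C4 and C7 are the atoms of that ring. C4-C3 is drawn as a triple bond in the alkyne and as a double bond in the product. In the drawing, C3 and C4 each go from two neighbours to three, the new neighbour being C7 in both cases. C7 goes from two bonds to four: two to chlorine and two to ring carbons. Cl8-C7 and C7-Cl2 are drawn as single bonds on both sides, and both chlorine atoms stay on C7. C4 keeps its hydrogen atom and C3 keeps its methylene group, so no atom passes from one partner to the other. The ketone and the three carbon-fluorine bonds of the trifluoromethyl group appear unchanged on both sides of the arrow. At B3LYP-D3(BJ)/def2-SVP in the gas phase: electronic energies, counted from the complex of the two partners; a bond's progress is the share made of its change in Wiberg bond order between the path's two ends. 4.5 kcal/mol is the barrier, -64.7 kcal/mol the reaction energy. The saddle point in numbers: C7-C4 2.60 Å (bond order 0.29) and C7-C3 2.06 Å (bond order 0.34). The 45 steps of its class, computed alike, have a median of 26% for how far the two forming bonds have come at the saddle point, and eight of ten lie between 18% and 31%; here it is 30% on the mean: this step lies at the upper edge of that span. Halved at the median of their reaction energies, -66.8 kcal/mol, these steps show a median of 26% at the saddle points of the more downhill half and of 24% in the other half: in this class the two halves do not part clearly; this step is of the less downhill half. Beside two other classes computed alike, from the most downhill on, each with its median reaction energy and the median of how far the bonds have come at its saddle points: this step's own class, 45 steps: -66.8 kcal/mol, 26%; 657 steps of the kind a 1,3-dipolar cycloaddition of a diazo compound to an alkene: -23.3 kcal/mol, 34%; 158 steps of the kind a loss of carbon monoxide from a furan-2,3-dione to an alpha-oxoketene: +18.8 kcal/mol, 69%. At the more reliable ωB97M-V/def2-TZVP the median reaction energy for the 1,3-dipolar cycloaddition of a diazo compound to an alkene would be about -31 kcal/mol in place of -23.3 kcal/mol.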